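On seeing `C[C:3]1=[N+:4]([O-:2])CCC1.C/[CH:7]=[CH:8]\C(F)(F)F>>C[C@@:3]12CCC[N:4]1[O:2][C@@H:7](C)[C@H:8]2C(F)(F)F`, the forecaster thought that the methyl-bearing C3 would be the harder end to bring in. As drawn, from left to right, this step is a 1,3-dipolar cycloaddition of a nitrone to an alkene. Partner A is `C[C:3]1=[N+:4]([O-:2])CCC1`, which bears O2, C3 and N4, and partner B is `C/[CH:7]=[CH:8]\C(F)(F)F`, which bears C7 and C8.

Take the drawing atom by atom. Partner A is drawn with a five-membered ring. Its methyl group stands on C3, which is double-bonded to N4. O2 stands on N4, drawn with a negative charge on O2 and a positive charge on N4. Partner B has a methyl group on C7 and a trifluoromethyl group on C8, drawn cis across the double bond. In the product C3-C8 and O2-C7 are new bonds, and C3-N4 and C8-C7 drop to single bonds. C3 ends up bonded to its methyl carbon, a ring carbon, N4 and C8.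

The forecaster reasoned that O2 would be the easy end, with nothing on it to get in the way. It thought that the contact from oxygen to C7 would be the electronically favoured one. It expected C3-C8 to stay the longer contact at the transition state because that bond would join two substituted carbons. The forecaster reasoned that the substituted C3 and the cis alkene would cost energy on the way up. It thought the fluorinated alkene a poor reaction partner in any case. The forecaster pictured both new bonds still extended at the transition state, which it judged central.

Now to the calculation, starting at the saddle point. The path runs in one stage, through a transition state with a single imaginary frequency of 378i cm-1. Take the carbon end. The optimised structure has C3-C8 at 2.24 Å at the transition state. The forecast of 2.30 Å for C3-C8 proved 0.06 Å too long, which counts as a hit. Over at the oxygen end, the same structure has O2-C7 at 1.98 Å. The forecast of 2.05 Å for O2-C7 proved 0.07 Å too long, which counts as a hit. The product carries C3-C8 at 1.57 Å at the product end of the path and O2-C7 at 1.44 Å.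

Lengths alone leave open how much bonding is there. The charges are IAO charges and the bond orders are of Wiberg's kind, in the IAO basis, at B3LYP-D3(BJ)/def2-SVP. The new bonds stand at a C3-C8 bond order of 0.36 at the transition state and an O2-C7 bond order of 0.42. The bonds of the starting molecules stand at a C3-N4 bond order of 1.31 and a C8-C7 bond order of 1.41. C3-C8 stands at 39% of its change in bond order, and O2-C7 stands at 45% of its change in bond order. On average the two forming bonds stand at 42% of their change in bond order, alongside a synchronicity of 0.92 at the transition state. The blind forecast that the transition state would be central holds: the saddle point is central.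

Next, what passes between the two molecules. Partner A has given up 0.09 e of charge at the transition state, and partner B has taken up 0.09 e of charge at the transition state. On the frontier orbitals, the gap from the HOMO of partner A to the LUMO of partner B at B3LYP-D3(BJ)/def2-SVP, 4.8 eV, is smaller than the gap from the HOMO of partner B to the LUMO of partner A at B3LYP-D3(BJ)/def2-SVP, 7.6 eV.

Now the energy, which a synthetic chemist cares about most. The level is ωB97M-V/def2-TZVP//B3LYP-D3(BJ)/def2-SVP in the gas phase, the energies are given in free energy (harmonic, 1 atm) and a barrier is counted from the complex of the two partners, unless something else is named. This step's numbers are for its exo transition state, which lies above the endo one. Each partner has to change shape on the way to the saddle point. The electronic distortion energy of partner A at B3LYP-D3(BJ)/def2-SVP in the gas phase, 18.9 kcal/mol, is larger than that of partner B, 13.9 kcal/mol. The whole step comes to a -14.6 kcal/mol reaction energy between the minima at the two ends of the path, in free energy (harmonic, 1 atm) at ωB97M-V/def2-TZVP//B3LYP-D3(BJ)/def2-SVP in the gas phase. That leaves the height of the pass. The barrier in free energy (harmonic, 1 atm) above the complex of the two partners in the gas phase, always with the saddle point and the minima on both sides as optimised at B3LYP-D3(BJ)/def2-SVP, comes to 21.6 kcal/mol at B3LYP-D3(BJ)/def2-SVP, 22.8 kcal/mol at M06-2X/6-311+G(d,p), 19.7 kcal/mol at PBE0-D3(BJ)/def2-SVP, 26.5 kcal/mol at ωB97X-D/def2-TZVP and 23.6 kcal/mol at ωB97M-V/def2-TZVP. The blind forecast of 24.0 kcal/mol for the barrier in free energy (harmonic, 1 atm) above the complex of the two partners at ωB97M-V/def2-TZVP//B3LYP-D3(BJ)/def2-SVP in the gas phase proved 0.4 kcal/mol too high, which counts as a hit.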